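Let us start with what the drawing shows. On one side we have the aldehyde `C[CH:8]=[O:9]`: C8 carries a methyl group and a hydrogen and is doubly bonded to O9. On the other side we have `CC(N)[C:5]1=N[CH2:3]1`, a three-membered ring made of C5, the ring nitrogen and the methylene carbon C3. C5 is doubly bonded to that nitrogen and bears a side chain, a carbon with a methyl group and an amino group. The product `CC(N)[C:5]1=N[CH2:3][CH:8](C)[O:9]1` is a five-membered ring in which C8 and O9 sit between C3 and C5.

The bookkeeping follows from the drawings. C8-C3 forms, C5-O9 forms, and C3-C5 breaks. The double bond C8-O9 drops to a single bond. The four atoms C3, C5, O9 and C8 make up the ring of reacting atoms at the saddle point.

What would one say from the structures alone? The forecaster reasoned that the ring bond between C3 and C5 is the weak link and that its cleavage should be the opening event. It pictured C3 becoming carbanion-like and C5 electrophilic as that bond stretches. C3 should then reach for the carbonyl carbon, and O9 should reach for C5. The forecaster judged the methyl group and the side chain to be small perturbations. The forecaster argued that a carbon-carbon bond would have to be given up ahead of any return from the new bonds, so the barrier was expected to be high. It thought the saddle point would have the old bond going and the new ones still long, and it expected this to count as central. The forecaster expected the opening to finish next and the new ring to close afterwards, so the path should run in two stages.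

Now we walk the path itself. Two conventions before any number: energies are given in electronic energy at B3LYP-D3(BJ)/def2-SVP in the gas phase, unless something else is named, and a barrier is counted from the complex of the two partners; and by bond order is meant the Wiberg bond order in the IAO basis, by charge the IAO charge.

We go straight to the top of the profile and look at three bonds of the four-atom ring: at 38% of the stretch of the path in which the bonds change the electronic energy at B3LYP-D3(BJ)/def2-SVP in the gas phase is 55.9 kcal/mol above the complex of the two partners, with C8-C3 at 1.83 Å (bond order 0.57), C5-O9 at 2.01 Å (0.28), C3-C5 at 1.66 Å (0.55). This is the saddle point, and the climb to it is a 55.9 kcal/mol barrier in electronic energy above the complex of the two partners at B3LYP-D3(BJ)/def2-SVP in the gas phase. On the same geometries the second method yields a 53.9 kcal/mol barrier in electronic energy above the complex of the two partners at ωB97M-V/def2-TZVP//B3LYP-D3(BJ)/def2-SVP in the gas phase. As to the height, the blind forecast of 36.0 kcal/mol for the barrier in electronic energy above the complex of the two partners at B3LYP-D3(BJ)/def2-SVP in the gas phase came out 19.9 kcal/mol too low. Regarding the location of that summit, the blind forecast that the transition state would be central holds: judged by how far the bond changes have come, the transition state is central.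

Next we ask about the sequence of the two new bonds. The computed bond orders say that along the path C8-C3 changes before C5-O9. For the old ring bond against the carbon-oxygen closure: the blind forecast that C3-C5 would change before C5-O9 along the path has the numbers leaning its way: the bond orders at the saddle point put C3-C5 ahead, though the lead is not large enough on every measure for a firm call.

What is left to check is the product end, where we look at the same three bonds once more: at 97% of the stretch of the path in which the bonds change the electronic energy at B3LYP-D3(BJ)/def2-SVP in the gas phase is 4.7 kcal/mol below the complex of the two partners, with C8-C3 at 1.57 Å (bond order 0.96), C5-O9 at 1.45 Å (0.91), C3-C5 at 2.10 Å (0.03). The blind forecast that the path would run in two stages does not hold: the path has a single stage.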